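How high is the barrier of this step, when one saddle point can be quoted as so many different numbers?

Start with the drawing: `C/[N+:8]([O-:3])=[CH:7]/c1ccc(F)cc1.N#CC[C:9]#[CH:4]>>C[N:8]1[O:3][CH:4]=[C:9](CC#N)[C@H:7]1c1ccc(F)cc1`. C7 carries a hydrogen and a para-fluorophenyl ring, and it is double-bonded to N8. N8 bears a methyl group, a formal positive charge and O3, which has a formal negative charge. On the other partner, C4 is the terminal alkyne carbon with its hydrogen, and C9 carries the cyanomethyl group. As drawn, from left to right, this step is a 1,3-dipolar cycloaddition of a nitrone to an alkyne. Two bonds form, C7-C9 and O3-C4. C7-N8 drops to a single bond, and C9-C4 is a triple bond on the left and a double bond on the right. The product holds a ring of five atoms.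

One would expect the aryl ring to steady the dipole somewhat and so to set the barrier a little higher. The forecaster reasoned that the cyano group should help only weakly from its place one carbon away from C9. It thought that bending the linear alkyne should cost energy. The forecaster reasoned that trading two pi bonds for two sigma bonds should make the step strongly exothermic.

Now to the calculation. Energies are given in electronic energy at ωB97M-V/def2-TZVP//B3LYP-D3(BJ)/def2-SVP in the gas phase and a barrier is counted from the separated molecules, unless something else is named. For this step the calculation arrives at a barrier that comes to 12.3 kcal/mol in electronic energy above the separated molecules at ωB97M-V/def2-TZVP//B3LYP-D3(BJ)/def2-SVP in the gas phase. The blind forecast of 15.0 kcal/mol for the barrier in electronic energy above the separated molecules at ωB97M-V/def2-TZVP//B3LYP-D3(BJ)/def2-SVP in the gas phase came out 2.7 kcal/mol too high.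

That is the bare electronic figure, and the other kinds of energy can be taken in turn. Adding zero-point energy leads to a barrier that comes to 13.4 kcal/mol in electronic energy with zero-point energy above the separated molecules at ωB97M-V/def2-TZVP//B3LYP-D3(BJ)/def2-SVP in the gas phase. Next in line stands a barrier that comes to 12.9 kcal/mol in enthalpy above the separated molecules at ωB97M-V/def2-TZVP//B3LYP-D3(BJ)/def2-SVP in the gas phase. Going from electronic energy to enthalpy at B3LYP-D3(BJ)/def2-SVP in the gas phase moves the barrier, counted from the separated molecules, by 0.6 kcal/mol: the two values count as about the same.

The free energy of activation is the gap in free energy between the saddle point and the separated molecules, the quantity on which a rate constant depends. The harmonic treatment opens with a barrier that comes to 26.2 kcal/mol in free energy (harmonic, 1 atm) above the separated molecules at ωB97M-V/def2-TZVP//B3LYP-D3(BJ)/def2-SVP in the gas phase. Treating the low modes after Grimme brings a barrier that comes to 27.1 kcal/mol in free energy (low modes after Grimme, 1 atm) above the separated molecules at ωB97M-V/def2-TZVP//B3LYP-D3(BJ)/def2-SVP in the gas phase. The standard state is the remaining choice, and the harmonic treatment there has a barrier that comes to 24.3 kcal/mol in free energy (harmonic, 1 M) above the separated molecules at ωB97M-V/def2-TZVP//B3LYP-D3(BJ)/def2-SVP in the gas phase. With the low modes after Grimme, the calculation reaches a barrier that comes to 25.2 kcal/mol in free energy (low modes after Grimme, 1 M) above the separated molecules at ωB97M-V/def2-TZVP//B3LYP-D3(BJ)/def2-SVP in the gas phase.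

Now hold the geometries fixed and change the level of theory. With the saddle point and the minima on both sides kept as optimised at B3LYP-D3(BJ)/def2-SVP, the barrier in electronic energy above the separated molecules in the gas phase comes to 8.0 kcal/mol at B3LYP-D3(BJ)/def2-SVP, 17.2 kcal/mol at B3LYP/6-31G(d), 6.5 kcal/mol at PBE0-D3(BJ)/def2-SVP, 10.0 kcal/mol at ωB97X-D/def2-SVP and 12.3 kcal/mol at ωB97M-V/def2-TZVP. Taking the shifts one at a time, in electronic energy in the gas phase, the change from B3LYP-D3(BJ)/def2-SVP to B3LYP/6-31G(d)//B3LYP-D3(BJ)/def2-SVP raises the barrier, counted from the separated molecules, by 9.2 kcal/mol. Next, in electronic energy in the gas phase, the change from B3LYP-D3(BJ)/def2-SVP to PBE0-D3(BJ)/def2-SVP//B3LYP-D3(BJ)/def2-SVP lowers the barrier, counted from the separated molecules, by 1.5 kcal/mol. Finally, in electronic energy in the gas phase, the change from B3LYP-D3(BJ)/def2-SVP to ωB97X-D/def2-SVP//B3LYP-D3(BJ)/def2-SVP raises the barrier, counted from the separated molecules, by 2.0 kcal/mol.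

What remains is where the step leads. The step has a reaction energy that comes to -50.0 kcal/mol in electronic energy between the separate, relaxed molecules of the two sides at ωB97M-V/def2-TZVP//B3LYP-D3(BJ)/def2-SVP in the gas phase. The blind forecast of -32.0 kcal/mol for the reaction energy in electronic energy between the separate, relaxed molecules of the two sides at ωB97M-V/def2-TZVP//B3LYP-D3(BJ)/def2-SVP in the gas phase came out 18.0 kcal/mol too high. The path has a reaction energy that comes to -40.9 kcal/mol in electronic energy between the minima at the two ends of the path at ωB97M-V/def2-TZVP//B3LYP-D3(BJ)/def2-SVP in the gas phase. The path also has a reaction energy that comes to -37.2 kcal/mol in electronic energy between the minima at the two ends of the path at B3LYP-D3(BJ)/def2-SVP in the gas phase.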